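Notes to self, starting at the reactant end, with every bond still as drawn. The two partners are `C[C:9]#[N:4]` and `[H]/N=C(\C)[CH:1](C)[NH2:6]`. The nitrile has C9 triply bonded to N4 and a methyl group on C9. The other partner has a saturated carbon, C1, that carries H1, a methyl group, the amino nitrogen N6 and an imine carbon next door. N6 carries H6.

The products are `C/[CH:9]=[N:4]/[H]` and `[H]/N=C(C)/[C:1](C)=[N:6]/[H]`. Reading one side against the other: H1 moves from C1 to C9, and H6 moves from N6 to N4. In bond terms, C1-H1 breaks and C9-H1 forms; H6-N6 breaks and N4-H6 forms. C1-N6 rises to a double bond. C9-N4 goes from triple as drawn to double as drawn. It is a double hydrogen transfer from the amine partner onto the nitrile. The reacting atoms C1, H1, C9, N4, H6 and N6 make a ring of six atoms at the transition state.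

Questions to carry along. Where on the path does the transition state lie? How far has each hydrogen travelled there, and do the two transfers stand equally far along? How high is the climb?

Conventions, so I do not trip over them later: by bond order is meant the Wiberg bond order in the IAO basis, and what follows is electronic energy at B3LYP-D3(BJ)/def2-SVP in the gas phase wherever nothing else is named, with each barrier counted from the complex of the two partners.

Now onto the path. The thing to look at near the start of the stretch is how the two hydrogens stand between their old and their new atoms. 2% into the stretch of the path in which the bonds change, the electronic energy at B3LYP-D3(BJ)/def2-SVP in the gas phase stands at 17.0 kcal/mol above the complex of the two partners; C9-H1 is 1.89 Å long (bond order 0.06), N4-H6 is 1.90 Å long (0.06), C1-H1 is 1.12 Å long (0.85), H6-N6 is 1.02 Å long (0.86).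

Next, the top. In the calculation, the transition state lies at 54% of the stretch of the path in which the bonds change, and judged by how far the bond changes have come, the transition state is central. For the carbon-side hydrogen, C1-H1 and C9-H1 are about equally far along at the transition state. For the nitrogen-side hydrogen, H6-N6 and N4-H6 are about equally far along at the transition state. Comparing the two transfers with each other, C9-H1 is further along than N4-H6 at the transition state. The halfway marks go the same way round the ring: C1-H1 reaches half of its change at 47% of the stretch of the path in which the bonds change, and C9-H1 reaches half of its change at 49% of that stretch. On the nitrogen side, H6-N6 reaches half of its change at 61% of that stretch, and N4-H6 reaches half of its change at 61% of that stretch. As for the shape of the profile, the path has a single stage.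

How high is the top? The saddle point stands for a barrier in electronic energy above the complex of the two partners at B3LYP-D3(BJ)/def2-SVP in the gas phase that comes to 39.0 kcal/mol. A single-point check on the same geometry yields a barrier in electronic energy above the complex of the two partners at ωB97M-V/def2-TZVP//B3LYP-D3(BJ)/def2-SVP in the gas phase that comes to 50.8 kcal/mol.

Finally the product side, where the same four distances are worth reading again, H1 against C9 and C1, H6 against N4 and N6. 75% into the stretch of the path in which the bonds change, the electronic energy at B3LYP-D3(BJ)/def2-SVP in the gas phase stands at 26.5 kcal/mol above the complex of the two partners; C9-H1 is 1.12 Å long (bond order 0.83), N4-H6 is 1.07 Å long (0.74), C1-H1 is 1.79 Å long (0.08), H6-N6 is 1.57 Å long (0.17).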